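`CC(=O)OC[C:2]1([Se@:6](C)=[O:1])CC[CH2:3]1`

A: Start with C2. It belongs to a four-membered carbon ring and carries two groups: a methylene bearing the ester group, and Se6, which bears a methyl group and the doubly bonded O1.

B: And next to it?

A: C3, a ring methylene joined to C2. H3 is one of its hydrogens.

B: Write the step down.

A: The step as drawn is `CC(=O)OC[C:2]1([Se@:6](C)=[O:1])CC[CH2:3]1>>CC(=O)OC[C:2]1=[CH:3]CC1.C[Se:6][OH:1]`

B: Which bonds change?

A: H3-C3 breaks, C2-Se6 breaks, H3-O1 forms, Se6-O1 drops to a single bond, and C3-C2 rises to a double bond.

B: Where does the hydrogen go, in terms of the drawn connections?

A: The chain runs O1, Se6, C2, C3, H3, so the hydrogen passes from one end of that chain to the other. The right side holds two molecules: the ring with its double bond and the ester group, and a small molecule made of the methyl group, selenium, oxygen and hydrogen.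

A: As drawn, from left to right, this step is a selenoxide syn elimination.

B: Where were the structures found?

A: The saddle point and the minima on both sides were optimised at B3LYP-D3(BJ)/def2-SVP in the gas phase. Every other level here is a single point on those geometries.

B: Then two things are open. How far does the barrier differ from level to level? And does the reaction energy keep its sign at each level?

A: For what comes next, unless something else is named, an energy here is an electronic energy at B3LYP-D3(BJ)/def2-SVP in the gas phase and a barrier is counted from the reactant at its lowest located minimum.

B: Shifts before barriers. Begin with the level that shares the basis set.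

A: From B3LYP-D3(BJ)/def2-SVP to B3LYP/def2-SVP//B3LYP-D3(BJ)/def2-SVP the barrier, counted from the reactant at its lowest located minimum, falls by 2.3 kcal/mol; both barriers are in electronic energy in the gas phase.

B: Now the level that keeps the name of the functional and changes the basis set.

A: From B3LYP-D3(BJ)/def2-SVP to B3LYP-D3(BJ)/6-31G(d)//B3LYP-D3(BJ)/def2-SVP the barrier, counted from the reactant at its lowest located minimum, rises by 2.0 kcal/mol; both barriers are in electronic energy in the gas phase.

B: And the two remaining levels, each with another functional?

A: From B3LYP-D3(BJ)/def2-SVP to M06-2X/6-31G(d)//B3LYP-D3(BJ)/def2-SVP the barrier, counted from the reactant at its lowest located minimum, rises by 5.0 kcal/mol; both barriers are in electronic energy in the gas phase. From B3LYP-D3(BJ)/def2-SVP to ωB97M-V/def2-TZVP//B3LYP-D3(BJ)/def2-SVP the barrier, counted from the reactant at its lowest located minimum, rises by 6.5 kcal/mol; both barriers are in electronic energy in the gas phase.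

B: Now the barriers themselves, in that order.

A: Beginning with the level of the geometry, the barrier in electronic energy above the reactant at its lowest located minimum in the gas phase, always with the saddle point and the minima on both sides as optimised at B3LYP-D3(BJ)/def2-SVP, comes to 20.1 kcal/mol at B3LYP-D3(BJ)/def2-SVP, 17.8 kcal/mol at B3LYP/def2-SVP, 22.1 kcal/mol at B3LYP-D3(BJ)/6-31G(d), 25.1 kcal/mol at M06-2X/6-31G(d) and 26.6 kcal/mol at ωB97M-V/def2-TZVP.

B: Now the reaction energies. What stands at the level of the geometry?

A: The calculation has a reaction energy that comes to 9.5 kcal/mol between the separate, relaxed molecules of the two sides, in electronic energy at B3LYP-D3(BJ)/def2-SVP in the gas phase.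

B: And at the level that shares its basis set?

A: There we find a reaction energy that comes to -2.0 kcal/mol between the separate, relaxed molecules of the two sides, in electronic energy at B3LYP/def2-SVP//B3LYP-D3(BJ)/def2-SVP in the gas phase.

B: The remaining three, in the same order?

A: Next comes a reaction energy that comes to 11.2 kcal/mol between the separate, relaxed molecules of the two sides, in electronic energy at B3LYP-D3(BJ)/6-31G(d)//B3LYP-D3(BJ)/def2-SVP in the gas phase. Then stands a reaction energy that comes to 7.7 kcal/mol between the separate, relaxed molecules of the two sides, in electronic energy at M06-2X/6-31G(d)//B3LYP-D3(BJ)/def2-SVP in the gas phase. The list closes with a reaction energy that comes to 6.8 kcal/mol between the separate, relaxed molecules of the two sides, in electronic energy at ωB97M-V/def2-TZVP//B3LYP-D3(BJ)/def2-SVP in the gas phase.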